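The bonds that must break in `O=[C:6]1[CH2:9][CH2:5][C@@H:1]1F>>O=[C:6]=[CH2:9].F[CH:1]=[CH2:5]` are C9-C5 and C1-C6. As drawn, from left to right, this step is a [2+2] cycloreversion of a cyclobutanone to a ketene and an alkene. The reactant `O=[C:6]1[CH2:9][CH2:5][C@@H:1]1F` is a four-membered ring of C1, C6, C9 and C5, a cyclobutanone with its carbonyl group at C6. C1, joined to C6, carries a fluorine atom and one hydrogen and is the one stereocentre drawn. C9 and C5 are methylene groups, joined to each other by C9-C5. The two bonds that break share no atom, so the ring opens into two fragments of two carbons each. C9-C6 rises to a double bond in the ketene `[CH2:9]=[C:6]=O`, where C6 now bears oxygen and C9. C5-C1 rises to a double bond in fluoroethene `[CH2:5]=[CH:1]F`, where C1 bears fluorine and hydrogen and is no stereocentre. Barriers from the reactant at its lowest located minimum, in electronic energy, in the gas phase, on geometries optimised at B3LYP-D3(BJ)/def2-SVP. The barrier of this step: 55.2 kcal/mol at M06-2X/def2-TZVP; 57.0 kcal/mol at ωB97M-V/def2-TZVP; the move, +1.8 kcal/mol. Eight of ten of the 44 steps of its class computed alike show a move between +1.9 kcal/mol and +3.2 kcal/mol, with a median of +2.2 kcal/mol: this step lies under the lower end of that span. Take the barrier at M06-2X/def2-TZVP of a next step computed alike and add the median of its class; the barrier at ωB97M-V/def2-TZVP should lie within 1.0 kcal/mol of that: eight of ten or more of the counted steps lay inside. For this step the sum of 55.2 kcal/mol and the median is 57.4 kcal/mol; the barrier at ωB97M-V/def2-TZVP is 57.0 kcal/mol, 0.4 kcal/mol away, within the allowance; without the median the distance is 1.8 kcal/mol; that allowance is the span's longer side from the median: a step can lie beyond the end nearer the median and within the allowance. The 44 steps counted include this step.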